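`c1cc([C@H:9]2[CH:6]=[CH:8][CH2:7][N:4]=[N:3]2)co1>>c1cc(/[CH:9]=[CH:6]/[CH:8]=[CH2:7])co1.[N:3]#[N:4]`

`C1CC1[C@@H:9]1[CH:6]=[CH:8][CH2:7][N:4]=[N:3]1>>C1CC1/[CH:9]=[CH:6]/[CH:8]=[CH2:7].[N:3]#[N:4]`

As drawn, from left to right, either reaction is a retro-Diels-Alder loss of dinitrogen from a 3,6-dihydropyridazine to a diene.

The 3-furyl member and the cyclopropyl member share one reacting core: a six-membered ring of four carbon atoms and two nitrogen atoms, linked in the sequence C9, C6, C8, C7, N4, N3 and closed by the bond from N3 back to C9. Its two double bonds are N4-N3 and C6-C8. C7 is a methylene carbon, and C9 carries one hydrogen and the varied group. In both reactions two bonds break, C9-N3 and C7-N4, and the ring opens. In the same step, C9-C6 and C8-C7 each rise to a double bond, C6-C8 drops to a single bond, and N4-N3 rises to a triple bond. The one change between the members is the group on C9: a five-membered ring of four carbons and one oxygen in the 3-furyl member, a three-membered carbon ring in the cyclopropyl member. This group stands directly on C9, an atom that loses a bond. The products are dinitrogen, from N3 and N4, and an open-chain diene with C9, C6, C8 and C7 in a row, trans about C9-C6, ending in the methylene at C7 and the group at C9.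

Which barrier is the lower is said only for gaps over 1.0 kcal/mol; the numbers compared are barriers at B3LYP-D3(BJ)/def2-SVP in the gas phase; the zero of both barriers is the reactant at its lowest located minimum; both kinds of energy rest on the geometries computed at B3LYP-D3(BJ)/def2-SVP, and the harmonic frequencies are computed there too; for the free energies every molecule counts as an ideal gas at 1 atm and 298.15 K. In electronic energy, the 3-furyl member has a barrier of 5.8 kcal/mol and the cyclopropyl member one of 7.7 kcal/mol; between the two lies a gap of 1.9 kcal/mol, the 3-furyl member being the lower. The 3-furyl member's barrier stands at 3.9 kcal/mol and the cyclopropyl member's at 6.0 kcal/mol in free energy, a gap of 2.1 kcal/mol with the 3-furyl member as the lower. The 3-furyl member's barrier moves by -1.9 kcal/mol from electronic energy to free energy, the cyclopropyl member's by -1.7 kcal/mol; taken as the cyclopropyl member's barrier less the 3-furyl member's, the gap is +1.9 kcal/mol in electronic energy and +2.1 kcal/mol in free energy, a move of 0.2 kcal/mol. Taking the counted pairs of the class together, 315 pairs of 253 reactions, a single barrier moves by a median of 1.8 kcal/mol, the gap of a pair by a median of 0.4 kcal/mol, signs left aside; eight of ten gaps stay within 0.7 kcal/mol; 144 of the pairs have a gap that is called in electronic energy: in free energy the order is kept in 120 of these, turned round in none and too close to call in 24; this pair is among those counted. Where a further pair of the class comes in, carry the gap over from electronic energy to free energy unchanged and allow 0.7 kcal/mol, which covers eight cases of ten; the barriers themselves move at least twice as far: 1.8 kcal/mol in the median against 0.4 kcal/mol; these numbers leave aside how near the harmonic treatment comes to the truth. Here the gap moves by 0.2 kcal/mol, which is within the allowance of 0.7 kcal/mol; the order of the two holds, with the 3-furyl member the lower in electronic energy as in free energy.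

How often such an estimate holds was counted on some computed cases of the class; for further cases it may hold less often.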